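As drawn, the ylide `C/[N+:4]([CH2-:3])=[CH:8]/C#N` has a bare methylene end, C3, carrying the formal negative charge, a methyl-bearing N4 with the formal positive charge, and a cyano group on C8. The alkene `CS(=O)(=O)/[CH:7]=[CH:1]/C` carries a methylsulfonyl group on C7 and a methyl group on C1. In the product `CS(=O)(=O)[C@@H:7]1[C@@H:8](C#N)[N:4](C)[CH2:3][C@H:1]1C` the bonds C8-C7 and C3-C1 are new bonds, and they close a five-membered ring of four carbon atoms and one nitrogen atom. The shape of the transition state is endo.

From the structures one would expect an easy addition. The forecaster reasoned that C3 is the carbanion-like end of the ylide, since it carries no stabilising group. It reasoned that the methylsulfonyl group makes C1 the electrophilic carbon of the alkene. The forecaster thought that the cyano group on C8 and the methyl group on C1 would each push the barrier up somewhat. For the reaction energy the forecaster argued that one pi bond and a delocalised ylide are exchanged for two strong sigma bonds, so the release of energy should be large. It expected the neighbouring cyano and sulfonyl groups to take back a small part of that release.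

A word on conventions comes before any energy: the level is ωB97M-V/def2-TZVP//B3LYP-D3(BJ)/def2-SVP in the gas phase and the energies are given in electronic energy, unless something else is named; a barrier is counted from the separated molecules. The saddle point comes out with a barrier of -5.1 kcal/mol in electronic energy above the separated molecules at ωB97M-V/def2-TZVP//B3LYP-D3(BJ)/def2-SVP in the gas phase. On this height, the blind forecast of 9.0 kcal/mol for the barrier in electronic energy above the separated molecules at ωB97M-V/def2-TZVP//B3LYP-D3(BJ)/def2-SVP in the gas phase came out 14.1 kcal/mol too high. The ring closure itself has a -64.6 kcal/mol reaction energy in electronic energy between the separate, relaxed molecules of the two sides at ωB97M-V/def2-TZVP//B3LYP-D3(BJ)/def2-SVP in the gas phase. The blind forecast of -42.0 kcal/mol for the reaction energy in electronic energy between the separate, relaxed molecules of the two sides at ωB97M-V/def2-TZVP//B3LYP-D3(BJ)/def2-SVP in the gas phase came out 22.6 kcal/mol too high.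

The same saddle point can be quoted in other kinds of energy. As the first correction, going from electronic energy to electronic energy with zero-point energy at B3LYP-D3(BJ)/def2-SVP in the gas phase raises the barrier, counted from the separated molecules, by 2.1 kcal/mol. With thermal terms, going from electronic energy to enthalpy at B3LYP-D3(BJ)/def2-SVP in the gas phase raises the barrier, counted from the separated molecules, by 1.2 kcal/mol. The next kind is the free energy, where the calculation finds a barrier of 11.1 kcal/mol in free energy (harmonic, 1 atm) above the separated molecules at ωB97M-V/def2-TZVP//B3LYP-D3(BJ)/def2-SVP in the gas phase. The standard state of a free energy fixes the concentration or pressure at which every species is counted, and for dissolved species the usual choice is one mole per litre. With that choice the harmonic value becomes a barrier of 9.2 kcal/mol in free energy (harmonic, 1 M) above the separated molecules at ωB97M-V/def2-TZVP//B3LYP-D3(BJ)/def2-SVP in the gas phase. A different handling of the low modes leads to a barrier of 11.4 kcal/mol in free energy (low modes after Grimme, 1 atm) above the separated molecules at ωB97M-V/def2-TZVP//B3LYP-D3(BJ)/def2-SVP in the gas phase.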